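A: Take the step as drawn: `C[Se@:8](=[O:3])[CH2:2]/[CH:6]=[CH:5]/c1cccc(C#N)c1>>C[Se:8][O:3][C@H:5](c1cccc(C#N)c1)[CH:6]=[CH2:2]`. On the left, Se8 carries a methyl group, the doubly bonded O3 and the methylene carbon C2, which makes three groups on selenium.

B: Go on along the chain from C2.

A: C2 is joined to C6, and C6 is joined to C5 by the drawn double bond. C5 carries a benzene ring, and that ring has a cyano group in the meta position. The left side has a drawn stereocentre at Se8.

B: Now read the right side.

A: There O3 stands between C5 and Se8, and selenium carries two groups, O3 and its methyl group. C2 is a methylene end, doubly bonded to C6. C5 carries the ring, O3, C6 and one hydrogen, and the right side has its drawn stereocentre at C5. The bonds to the methyl group and to the ring stand alike on both sides.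

B: Name the bonds that change.

A: C5-O3 forms and C2-Se8 breaks. C6-C2 rises to a double bond, C5-C6 drops to a single bond, and Se8-O3 drops to a single bond.

A: As drawn, from left to right, this step is a [2,3]-sigmatropic rearrangement of an allylic sulfoxide or selenoxide (the Mislow-Evans type).

B: Count the atoms that take part.

A: The reacting atoms C2, C6, C5, O3 and Se8 form a ring of five atoms at the transition state. For the numbers along the path, unless something else is named, an energy here is an electronic energy at B3LYP-D3(BJ)/def2-SVP in the gas phase and a barrier is counted from the minimum at the reactant end of the path. Likewise, bond orders are Wiberg bond orders in the IAO basis.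

B: What do C5-O3 and C2-Se8 show on the climb?

A: Once 50% of the stretch of the path in which the bonds change lies behind, the electronic energy at B3LYP-D3(BJ)/def2-SVP in the gas phase has come to 8.2 kcal/mol above the minimum at the reactant end of the path; C5-O3 measures 2.14 Å (bond order 0.30), C2-Se8 measures 2.56 Å (0.37).

B: Where does the transition state lie?

A: 52% of the stretch of the path in which the bonds change lies before the transition state.

B: How high is the barrier?

A: The calculation gives a barrier of 8.2 kcal/mol at B3LYP-D3(BJ)/def2-SVP in the gas phase, in electronic energy, above the minimum at the reactant end of the path. Beside it stands a barrier of 16.2 kcal/mol at ωB97M-V/def2-TZVP//B3LYP-D3(BJ)/def2-SVP in the gas phase, in electronic energy, above the minimum at the reactant end of the path.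

B: Is this transition state early, central or late?

A: At the transition state the two forming and breaking bonds stand, on average, at 42% of their change in bond order; under 40% counts as early and over 60% as late, so it is central; the per cent of the stretch measures something else, the place on the way.

B: What do C5-O3 and C2-Se8 show past the transition state?

A: Once 76% of the stretch of the path in which the bonds change lies behind, the electronic energy at B3LYP-D3(BJ)/def2-SVP in the gas phase has come to 1.7 kcal/mol above the minimum at the reactant end of the path; C5-O3 measures 1.65 Å (bond order 0.74), C2-Se8 measures 2.81 Å (0.12). From the point at 76% of that stretch the energy has 15.6 kcal/mol yet to fall to the minimum at the product end of the path. The step as a whole has a -13.9 kcal/mol reaction energy at B3LYP-D3(BJ)/def2-SVP in the gas phase, in electronic energy, between the minima at the two ends of the path.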